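Reacting atoms and what they carry in `CCO[C:11]1=[CH:5][C@H:7]2[CH2:8][CH2:6][C@@H:1]1[C:2](C#N)=[C:9]2C#N`: C2 and C9 each bear a cyano group, C11 bears the ethoxy group, and C5, next to C11, bears one hydrogen. Whole step as drawn: `CCO[C:11]1=[CH:5][C@H:7]2[CH2:8][CH2:6][C@@H:1]1[C:2](C#N)=[C:9]2C#N>>CCO[c:11]1[cH:5][cH:7][c:9](C#N)[c:2](C#N)[cH:1]1.[CH2:8]=[CH2:6]`. As drawn, from left to right, this step is a retro-Diels-Alder loss of an alkene from a bicyclooctadiene to an arene.

Note to self on the skeleton. C1 and C7 are the bridgeheads, each with one hydrogen, and both are stereocentres as drawn. Three two-carbon bridges join them. One is C11 and C5, joined by a double bond, with C11 on C1 and C5 on C7. One is C2 and C9, also joined by a double bond, with C2 on C1 and C9 on C7. The third is C6 and C8, two methylene carbons joined by a single bond, with C6 on C1 and C8 on C7. So C1 has the ethoxy carbon and a cyano-bearing carbon as ring neighbours, and C7 has C5 and the other cyano-bearing carbon.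

Two bonds break: C1-C6 and C7-C8. That cuts the saturated bridge out of the bicycle. C6-C8 rises to a double bond. Those two carbons leave as ethylene, `C=C`, bearing two hydrogens each. C1-C2, C1-C11, C5-C7 and C7-C9 gain double-bond character. C2-C9 and C5-C11 drop in bond order to arene ring bonds. What is new in `CCO[c:11]1[cH:5][cH:7][c:9](C#N)[c:2](C#N)[cH:1]1` is the arene ring, with the stereocentres gone, the ethoxy group para to the cyano group on C9 and meta to the one on C2.

Electronic energies in the gas phase, barriers from the reactant at its lowest located minimum; both levels on geometries from B3LYP-D3(BJ)/def2-SVP. Between B3LYP/def2-SVP and B3LYP-D3(BJ)/def2-SVP this step's barrier moves by -2.3 kcal/mol: from 34.8 kcal/mol to 32.5 kcal/mol. For that change the class's median is -1.1 kcal/mol over 112 steps computed alike; eight of ten lie between -1.5 kcal/mol and -0.8 kcal/mol; this step lies under the lower end of that span. In eight of ten or more of these steps the class's median, added to the barrier at B3LYP/def2-SVP, gave the barrier at B3LYP-D3(BJ)/def2-SVP to within 0.4 kcal/mol: on a next step of the class computed alike allow for that much. For this step the sum did not come within the allowance: 33.7 kcal/mol, 1.2 kcal/mol from its barrier at B3LYP-D3(BJ)/def2-SVP; without the median added the miss is 2.3 kcal/mol; this step is one of the 112 steps counted.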